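Look at what sits on the reacting atoms in `CC(C)/[CH:4]=[S+:6]/[O-:9].c1coc([C:5]#[CH:8])c1>>CC(C)[C@H:4]1[S:6][O:9][C:5](c2ccco2)=[CH:8]1`. On the left is `CC(C)/[CH:4]=[S+:6]/[O-:9]`: C4 carries one hydrogen and an isopropyl group and is double-bonded to S6, which in turn carries O9. As drawn, S6 has a formal plus charge and O9 a formal minus charge. On the right is `[CH:8]#[C:5]c1ccco1`, a terminal alkyne with a furan ring attached through the ring carbon next to the ring oxygen. That furan ring sits directly on C5, and C8, at the other end of the triple bond, carries a hydrogen.

Now read across to the product, `CC(C)[C@@H:4]1[CH:8]=[C:5](c2ccco2)[O:9][S:6]1`. C8 is joined to C4, the carbon with the isopropyl group, and C5, the carbon with the furan ring, is joined to O9. Two bonds form, then: C4-C8 and O9-C5. C8-C5 drops to a double bond, and C4-S6 drops to a single bond. S6 and O9 stay joined, and the formal charges are gone from the drawing. The closed ring runs from C4 to S6, on to O9, C5 and C8, and back to C4, with sulfur and oxygen as neighbours. Nothing leaves: every atom of both partners ends up in the product. The isopropyl group stays on C4, which now bears four different groups: hydrogen, isopropyl, S6 and C8. The furan ring stays on C5, now an alkene carbon bonded to O9. At the transition state, the reacting atoms C4, C8, C5, O9 and S6 form a ring of five atoms.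

Energies are electronic, at B3LYP-D3(BJ)/def2-SVP; the barrier is counted from the complex of the two partners; each number in a solvent rests on single points at the gas-phase geometries and is set against the gas phase; 0.5 kcal/mol or less counts as about the same. The calculation gives this step a barrier of 17.7 kcal/mol in the gas phase. For acetonitrile, the conductor-like model lowers the barrier by 1.5 kcal/mol; SMD lowers it by 1.7 kcal/mol. For toluene, the conductor-like model lowers the barrier by 0.7 kcal/mol; SMD lowers it by 0.9 kcal/mol. In the conductor-like model the barrier comes out 0.8 kcal/mol lower in acetonitrile than in toluene. Charges are IAO charges. The labelled atoms are, as drawn, the isopropyl-bearing carbon C4, the sulfur S6, the oxygen O9, the furan-bearing carbon C5 and the terminal alkyne carbon C8: at them C4-C8 and O9-C5 form, C4-S6 drops to a single bond and C8-C5 drops to a double bond. The labelled atoms bear 0.34 e less charge, whatever its sign, at the transition state than at the reactant end of the path. Of every 100 steps computed alike whose labelled atoms bear over 0.10 e less charge, signs aside, at the transition state, acetonitrile in the conductor-like model lowers the barrier in 31, leaves it about the same in 35 and raises it in 34: this step is one of the 31 with the lower barrier; in SMD acetonitrile lowers this step's barrier. B3LYP-D3(BJ)/def2-SVP puts this step's gas-phase barrier too low: on the same geometries ωB97M-V/def2-TZVP gives 26.6 kcal/mol.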